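Two new bonds have to be made in `C[C:8]#[N+:7][O-:5].C[C@@H](Br)[CH:3]=[O:2]>>C[C@@H](Br)[C@H:3]1[O:5][N:7]=[C:8](C)[O:2]1`: C8-O2 joins the carbon of the nitrile oxide to the carbonyl oxygen, and O5-C3 joins the oxide oxygen to the carbonyl carbon. As drawn, from left to right, this step is a 1,3-dipolar cycloaddition of a nitrile oxide to a carbonyl group. As drawn, O2-C3 drops to a single bond, and C8-N7 is drawn triple on the left and double on the right. The atoms C3, O5, N7, C8 and O2 end up in a ring of five atoms, and the carbon bearing bromine and its methyl group stays outside that ring as a substituent on C3. How high does the transition state stand above the two separated molecules? And when several kinds of energy can be quoted for one and the same saddle point, what does each of them say about the barrier? Unless something else is named, an energy here is an electronic energy at ωB97M-V/def2-TZVP on geometries from B3LYP-D3(BJ)/def2-SVP in the gas phase, and a barrier is counted from the separated molecules. Counted in this way, the transition state has a barrier in electronic energy above the separated molecules at ωB97M-V/def2-TZVP//B3LYP-D3(BJ)/def2-SVP in the gas phase that comes to 9.3 kcal/mol. Zero-point energy is the vibrational energy that molecules retain even in their lowest state, which a bare electronic energy leaves out. The first correction brings in this term, and the transition state then has a barrier in electronic energy with zero-point energy above the separated molecules at ωB97M-V/def2-TZVP//B3LYP-D3(BJ)/def2-SVP in the gas phase that comes to 10.4 kcal/mol. Going from electronic energy to electronic energy with zero-point energy at B3LYP-D3(BJ)/def2-SVP in the gas phase raises the barrier, counted from the separated molecules, by 1.1 kcal/mol. Enthalpy is the next kind of energy on the way, and here the step has a barrier in enthalpy above the separated molecules at ωB97M-V/def2-TZVP//B3LYP-D3(BJ)/def2-SVP in the gas phase that comes to 9.6 kcal/mol. Going from electronic energy to enthalpy at B3LYP-D3(BJ)/def2-SVP in the gas phase moves the barrier, counted from the separated molecules, by 0.3 kcal/mol, which counts as about the same. Free energy comes after that, and the harmonic treatment gives a barrier in free energy (harmonic, 1 atm) above the separated molecules at ωB97M-V/def2-TZVP//B3LYP-D3(BJ)/def2-SVP in the gas phase that comes to 22.2 kcal/mol. Going from electronic energy to free energy (harmonic, 1 atm) at B3LYP-D3(BJ)/def2-SVP in the gas phase raises the barrier, counted from the separated molecules, by 12.9 kcal/mol. Changing the treatment of the low modes gives a barrier in free energy (low modes after Grimme, 1 atm) above the separated molecules at ωB97M-V/def2-TZVP//B3LYP-D3(BJ)/def2-SVP in the gas phase that comes to 22.9 kcal/mol. Changing the standard state instead gives a barrier in free energy (harmonic, 1 M) above the separated molecules at ωB97M-V/def2-TZVP//B3LYP-D3(BJ)/def2-SVP in the gas phase that comes to 20.3 kcal/mol. Making both changes at once gives a barrier in free energy (low modes after Grimme, 1 M) above the separated molecules at ωB97M-V/def2-TZVP//B3LYP-D3(BJ)/def2-SVP in the gas phase that comes to 21.0 kcal/mol. Going from electronic energy to free energy (low modes after Grimme, 1 M) at B3LYP-D3(BJ)/def2-SVP in the gas phase raises the barrier, counted from the separated molecules, by 11.7 kcal/mol. Where does the step lead? The ring `CC1=NO[C@H]([C@@H](C)Br)O1` stands at the end of the path. The path has a reaction energy in electronic energy between the minima at the two ends of the path at B3LYP-D3(BJ)/def2-SVP in the gas phase that comes to -27.4 kcal/mol. It also has a reaction energy in electronic energy between the minima at the two ends of the path at ωB97M-V/def2-TZVP//B3LYP-D3(BJ)/def2-SVP in the gas phase that comes to -36.5 kcal/mol.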